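What sits at the reacting atoms in `O=[N+]([O-])c1cccc(-c2cc[c:4](-[c:2]3[n:5][o:1][c:9](=O)[o:7]3)cc2)c1>>O=[C:9]=[O:1].O=[N+]([O-])c1cccc(-c2cc[c:4]([N:5]=[C:2]=[O:7])cc2)c1`? C4 is a carbon of a benzene ring, and each of its two ring neighbours carries a hydrogen. Across that ring from C4, a second benzene ring is attached, and this ring bears a nitro group meta to the link between the two rings. The nitro group is drawn with a positive nitrogen and a negative oxygen.

What is attached to C4? It holds C2, a member of a five-membered ring. Starting from C2, the ring runs through N5, O1, C9 and O7 and closes back at C2. C9 lies between the two ring oxygens and carries a carbonyl oxygen outside the ring. The one double bond inside the ring ends at N5.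

The step drawn here, read from left to right, is a loss of carbon dioxide from a dioxazolone to an isocyanate (the Lossen type).

What stands on the product side? One molecule is carbon dioxide, `O=[C:9]=[O:1]`, in which C9 holds O1 and the former carbonyl oxygen. The other is the biphenyl `O=[N+]([O-])c1cccc(-c2cc[c:4]([N:5]=[C:2]=[O:7])cc2)c1`, in which the chain of N5, C2 and O7 is attached to the benzene ring at C4 and carries two double bonds.

Which bonds are new, and which are gone? C4-N5 forms. C4-C2 breaks, N5-O1 breaks and C9-O7 breaks. C2-O7 rises to a double bond. O1-C9 rises to a double bond.

The two levels differ in how the energy is computed, not in the structures: the geometries are those of B3LYP-D3(BJ)/def2-SVP; reaction energies are differences between the separate, relaxed molecules of the two sides; the comparison is of electronic energies in the gas phase.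

The reaction energy of this step is -39.9 kcal/mol at M06-2X/def2-TZVP, -38.2 kcal/mol at ωB97M-V/def2-TZVP; the shift is +1.7 kcal/mol.

In this class, with 256 steps counted, the median shift is +1.6 kcal/mol, with eight of ten between +1.4 kcal/mol and +1.9 kcal/mol; this step is among those counted and lies inside that span.

As to a further step of the class, add 1.6 kcal/mol to the value at M06-2X/def2-TZVP, and the result estimates that step's reaction energy at ωB97M-V/def2-TZVP, usually to within 0.3 kcal/mol, that span's farthest reach from its median; the margin tells how well the one level can stand in for the other in this class, not how accurate either is.

On this step: -39.9 kcal/mol plus 1.6 kcal/mol gives -38.3 kcal/mol; at ωB97M-V/def2-TZVP the calculation gives -38.2 kcal/mol; the difference, 0.1 kcal/mol, is inside the margin.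

How often such an estimate holds was counted on some computed cases of the class; for further cases it may hold less often.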